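Faced with `C[C:1](C)=[N+:7]=[N-:5].C[C:2](C)=[CH:8]C1CC1>>C[C:1]1(C)[N:7]=[N:5][C:2](C)(C)[C@H:8]1C1CC1`, the forecaster reasoned that the diazo carbon C1 would be the nucleophilic end of the dipole.

As drawn, from left to right, this step is a 1,3-dipolar cycloaddition of a diazo compound to an alkene.

Partner A is `C[C:1](C)=[N+:7]=[N-:5]`, which bears C1, N5 and N7, and partner B is `C[C:2](C)=[CH:8]C1CC1`, which bears C2 and C8. In the drawing, the bonds C1-C8 and N5-C2 form, C1-N7 and C8-C2 drop to single bonds, and a five-membered ring closes through C1, N7, N5, C2 and C8. C1 and C2 each carry two methyl groups, and C8 carries one hydrogen and the cyclopropyl group.

How far along should each new bond be at the saddle point? The forecaster reasoned that C1 would reach for C8 because C8 would offer the larger share of the occupied pi orbital of the alkene. It reasoned that N5 would then have to bond to the dimethyl carbon C2 and that this pairing would be costly. It expected C1-C8 to be fairly advanced at the transition state and N5-C2 to be still long.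

How high should the climb be? The forecaster judged that neither partner would be electronically activated. It expected a mediocre orbital match between two alkyl-substituted molecules. It reasoned that the methyl groups on both reacting carbons would add repulsion in the forming ring. It expected these costs to appear in the barrier from the preorganized complex.

Where on the path should the saddle point lie? The forecaster expected the strong release of energy to pull it toward the reactant side. It reasoned that the barrier and the one partly formed bond would keep it from being truly early. It concluded that the transition state would be central.

What kind of path does the calculation trace? The saddle point has a single imaginary frequency of 439i cm-1, and the path has a single stage.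

How high is the barrier on that path? For all the energies that come, the level is M06-2X/def2-TZVP//B3LYP-D3(BJ)/def2-SVP in the gas phase, the energies are given in electronic energy and a barrier is counted from the complex of the two partners, unless something else is named. In the calculation, level after level on the same structures (the saddle point and the minima on both sides, from B3LYP-D3(BJ)/def2-SVP), the barrier in electronic energy above the complex of the two partners in the gas phase reads 18.9 kcal/mol at B3LYP-D3(BJ)/def2-SVP, 20.4 kcal/mol at M06-2X/6-31G(d), 19.3 kcal/mol at PBE0-D3(BJ)/def2-TZVP, 21.6 kcal/mol at ωB97X-D/6-311+G(d,p) and 22.6 kcal/mol at M06-2X/def2-TZVP. The blind forecast of 22.0 kcal/mol for the barrier in electronic energy above the complex of the two partners at M06-2X/def2-TZVP//B3LYP-D3(BJ)/def2-SVP in the gas phase lies 0.6 kcal/mol under the calculated value and counts as a hit.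

What lies at the end of the climb? The step as a whole comes with a -32.9 kcal/mol reaction energy between the minima at the two ends of the path, in electronic energy at M06-2X/def2-TZVP//B3LYP-D3(BJ)/def2-SVP in the gas phase.

What do the two new bonds measure at the saddle point? The optimised structure has C1-C8 measuring 2.32 Å at the transition state. The forecast of 2.25 Å for C1-C8 is 0.07 Å shorter than the calculated value and counts as a hit. The second new bond appears in the same structure as N5-C2 measuring 2.25 Å. The forecast of 2.55 Å for N5-C2 is 0.30 Å longer than the calculated value. In the closed ring the calculation has C1-C8 measuring 1.55 Å at the product end of the path and N5-C2 measuring 1.50 Å.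

What of the bonding at the saddle point? The bond orders are of Wiberg's kind, in the IAO basis and the charges are IAO charges, at B3LYP-D3(BJ)/def2-SVP. The calculation has C1-C8 with a bond order of 0.31 at the transition state and N5-C2 with a bond order of 0.28. Among the bonds already drawn in the partners stand C1-N7 with a bond order of 1.25, C8-C2 with a bond order of 1.52 and N7-N5 with a bond order of 2.24. C1-C8 stands at 33% of its change in bond order, and N5-C2 stands at 30% of its change in bond order. On average the two forming bonds stand at 31% of their change in bond order. The blind forecast that the transition state would be central does not hold: the saddle point is early.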